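On seeing the structures, the forecaster thought of a flat five-membered ring that would have to give up its delocalized bonding. What do the drawings themselves say? The reactant `C[c:1]1[n:8][n:4][cH:5]n1C` is a ring of five atoms in which C1 and C5 stand on either side of the methylated nitrogen. In the product `CN1[CH:5]2[N:4]=[N:8][C:1]21C` these two carbons are joined. C1-C5 forms, so a ring of three atoms closes beside a ring of four atoms, and the bond between N8 and N4 is drawn double. No bond of the drawing breaks.

How high would the climb be? The forecaster reasoned that the delocalized ring would have to be destroyed and that the bicyclic product should lie high above the reactant. It reasoned that both carbons would have to become pyramidal, and it expected the cost to arise there. The forecaster concluded that the barrier should fall in the range it held typical for isomerizations of this kind.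

Where would the saddle point stand on the path? The forecaster argued that a step with so costly a product should have a transition state that looks like the product. It pictured the two carbons past the midpoint of their approach, and it guessed the length of the forming bond on that reasoning.

What has to be known to test this? The geometry comes up for inspection at the start. The calculation gives C1-C5 measuring 1.81 Å at the transition state, and then C1-C5 measuring 1.47 Å at the product end of the path. A length alone says nothing about how much bonding there is. A convention is needed for that: by bond order is meant the Wiberg bond order in the IAO basis, by charge the IAO charge, at B3LYP-D3(BJ)/def2-SVP. With it, the calculation gives a bond order of 0.41 for C1-C5 at the transition state, and C1-C5 has made 38% of its change in bond order. What of the ring bonds around it? The calculation finds a bond order of 1.01 for C1-N8, a bond order of 1.30 for C5-N4 and a bond order of 1.58 for N8-N4. Do the two carbons stay alike in charge? The calculation puts 0.18 e on C1 at the reactant end of the path and 0.02 e on C5. At the saddle point it puts 0.39 e on C1 at the transition state and -0.19 e on C5. Is there any stop on the way? By the calculation, the path runs in one stage.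

Now the energies, which need their own convention: unless something else is named, an energy here is an electronic energy at M06-2X/def2-TZVP on geometries from B3LYP-D3(BJ)/def2-SVP in the gas phase, and a barrier is counted from the minimum at the reactant end of the path. For the two ends, the calculation gives a reaction energy of 86.7 kcal/mol in electronic energy between the minima at the two ends of the path at M06-2X/def2-TZVP//B3LYP-D3(BJ)/def2-SVP in the gas phase. For the climb itself it gives a 116.8 kcal/mol barrier in electronic energy above the minimum at the reactant end of the path at M06-2X/def2-TZVP//B3LYP-D3(BJ)/def2-SVP in the gas phase.

That leaves the three guesses, item by item. On the length: the blind forecast of 1.92 Å for C1-C5 at the transition state came out 0.11 Å too long, which counts as a hit. On the place of the saddle point along the path: the blind forecast that the transition state would be late does not hold: the saddle point is early. On the climb: the blind forecast of 62.0 kcal/mol for the barrier in electronic energy above the minimum at the reactant end of the path at M06-2X/def2-TZVP//B3LYP-D3(BJ)/def2-SVP in the gas phase came out 54.8 kcal/mol too low.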